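A: Here is the step, `CO[C:8]1=[N:9][C@H:7](C(=O)N(C)C)[CH2:5]1>>CO[C:8](/[N:9]=[CH:7]\C(=O)N(C)C)=[CH2:5]`. C5-C7 breaks, C5-C8 rises to a double bond, N9-C7 rises to a double bond and C8-N9 drops to a single bond.

B: Which bond is made between atoms that were apart?

A: None. C5 and C8 are joined in the ring as drawn, and so are N9 and C7. C5-C7 is the one bond that breaks; the other three keep their partners and change their bond order.

B: What ring are we opening?

A: A ring of four atoms: C5, C7, N9 and C8 in turn. Its one double bond lies between C8 and N9.

B: And the groups on it?

A: C8 carries the methoxy group, C7 carries one hydrogen and the dimethylamide group, and C5 is a methylene. Each group stays on its own atom from ring to chain.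

B: Read me the open chain.

A: The methylene carbon C5 is double-bonded to C8, C8 is singly bonded to N9, and N9 is double-bonded to C7. That makes a chain of four atoms with two double bonds and the nitrogen between the two carbons that carry oxygen and the amide side.

B: What happens at C7 as drawn?

A: In the ring it is a stereocentre, with four different neighbours: C5, N9, a hydrogen and the amide carbon. In the chain it has three neighbours and the stereocentre is gone.

B: Any formal charges to keep track of?

A: None on either side. One neutral molecule becomes one neutral isomer, and nothing joins or leaves.

B: What shape does the saddle point between them take, and how high is it?

A: At the saddle point the amide carbonyl group is s-cis to the forming N9-C7 double bond. No structure was relaxed in a solvent: each number there rests on single points at the gas-phase geometries and is set against the gas phase; energies are electronic, at B3LYP-D3(BJ)/def2-SVP, the barrier counted from the minimum at the reactant end of the path; 0.5 kcal/mol or less counts as about the same. For the opening of this ring the calculation gives a barrier of 36.5 kcal/mol in the gas phase.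

B: In acetonitrile the conductor-like model lowers the barrier by 0.9 kcal/mol and SMD leaves it unchanged to the tenth of a kcal/mol: the second counts as about the same as in the gas phase.

A: In toluene the conductor-like model lowers the barrier by 0.4 kcal/mol and SMD raises it by 0.6 kcal/mol: the first counts as about the same as in the gas phase.

B: In the conductor-like model the barrier comes out about the same in acetonitrile and in toluene: 0.5 kcal/mol apart.

A: By charge is meant the IAO charge.

B: The labelled atoms are C5, C7, C8 and N9, the atoms of the ring as drawn, and the bonds that change at them are C5-C7, which breaks, C5-C8 and N9-C7, which rise to double bonds, and C8-N9, which drops to a single bond.

A: The labelled atoms bear about as much charge, whatever its sign, at the transition state as at the reactant end of the path.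

B: Take 100 steps computed alike whose labelled atoms bear about as much charge, signs aside, at the transition state: acetonitrile in the conductor-like model lowers the barrier in 51 of them, leaves it about the same in 33 and raises it in 16; this step is among the 51 with the lower barrier; in SMD acetonitrile leaves this step's barrier about the same.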